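Begin with the groups on the reacting atoms in this step: `C[C:4]#[N+:6][CH2-:2].CCO[C:3]#[CH:1]>>CCO[C:3]1=[CH:1][CH2:2][N:6]=[C:4]1C`. What do you see at each of them? C4 carries a methyl group and is joined to N6 by a triple bond. N6 has the formal positive charge and is bonded to C2, a methylene end with the formal negative charge. In the other molecule, C3 carries the ethoxy group through its oxygen, and C1, its partner in the triple bond, carries one hydrogen. Which bonds must form? C4-C3 and C2-C1, and the product has a ring of five atoms. As drawn, from left to right, this step is a 1,3-dipolar cycloaddition of a nitrile ylide to an alkyne.

The saddle point and the minima on both sides were optimised at B3LYP-D3(BJ)/def2-SVP in the gas phase, and each other level you meet here is a single point on those geometries. So what is open? How high is the saddle point at each level, and how far does each number lie from that of the geometry's own level? For the energies, the level is B3LYP-D3(BJ)/def2-SVP in the gas phase, the energies are given in electronic energy and a barrier is counted from the separated molecules, unless something else is named. The geometry's own level puts the step at a barrier of 4.7 kcal/mol above the separated molecules, in electronic energy at B3LYP-D3(BJ)/def2-SVP in the gas phase.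

Now the single points. Your starting one gives a barrier of 8.7 kcal/mol above the separated molecules, in electronic energy at B3LYP/6-31G(d)//B3LYP-D3(BJ)/def2-SVP in the gas phase. Swap the basis set alone and you have a barrier of 9.7 kcal/mol above the separated molecules, in electronic energy at B3LYP/def2-SVP//B3LYP-D3(BJ)/def2-SVP in the gas phase. A different functional comes next, with a barrier of 6.3 kcal/mol above the separated molecules, in electronic energy at M06-2X/6-311+G(d,p)//B3LYP-D3(BJ)/def2-SVP in the gas phase. Swap its basis set and the calculation has a barrier of 7.3 kcal/mol above the separated molecules, in electronic energy at M06-2X/def2-TZVP//B3LYP-D3(BJ)/def2-SVP in the gas phase. A third functional closes the round, with a barrier of 6.7 kcal/mol above the separated molecules, in electronic energy at ωB97X-D/def2-SVP//B3LYP-D3(BJ)/def2-SVP in the gas phase.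

What about the product side? The geometry's own level has a reaction energy that comes to -102.9 kcal/mol between the separate, relaxed molecules of the two sides, in electronic energy at B3LYP-D3(BJ)/def2-SVP in the gas phase. Take the single points in the same order, and you meet a reaction energy that comes to -101.8 kcal/mol between the separate, relaxed molecules of the two sides, in electronic energy at B3LYP/6-31G(d)//B3LYP-D3(BJ)/def2-SVP in the gas phase. Next stands a reaction energy that comes to -97.5 kcal/mol between the separate, relaxed molecules of the two sides, in electronic energy at B3LYP/def2-SVP//B3LYP-D3(BJ)/def2-SVP in the gas phase. Then you read a reaction energy that comes to -103.6 kcal/mol between the separate, relaxed molecules of the two sides, in electronic energy at M06-2X/6-311+G(d,p)//B3LYP-D3(BJ)/def2-SVP in the gas phase. After it comes a reaction energy that comes to -101.9 kcal/mol between the separate, relaxed molecules of the two sides, in electronic energy at M06-2X/def2-TZVP//B3LYP-D3(BJ)/def2-SVP in the gas phase. The round ends on a reaction energy that comes to -110.8 kcal/mol between the separate, relaxed molecules of the two sides, in electronic energy at ωB97X-D/def2-SVP//B3LYP-D3(BJ)/def2-SVP in the gas phase.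

And the shifts of the barrier? Go through them in the same order. To start, with B3LYP-D3(BJ)/def2-SVP as the reference, B3LYP/6-31G(d)//B3LYP-D3(BJ)/def2-SVP gives a barrier, counted from the separated molecules, that is 4.0 kcal/mol higher, in electronic energy in the gas phase. As for the dispersion term, at B3LYP-D3(BJ)/def2-SVP, in electronic energy, the D3(BJ) dispersion term lowers the barrier, counted from the separated molecules, by 5.0 kcal/mol. Turning to the next single point, with B3LYP-D3(BJ)/def2-SVP as the reference, M06-2X/6-311+G(d,p)//B3LYP-D3(BJ)/def2-SVP gives a barrier, counted from the separated molecules, that is 1.6 kcal/mol higher, in electronic energy in the gas phase. With its basis set swapped, with B3LYP-D3(BJ)/def2-SVP as the reference, M06-2X/def2-TZVP//B3LYP-D3(BJ)/def2-SVP gives a barrier, counted from the separated molecules, that is 2.6 kcal/mol higher, in electronic energy in the gas phase. For the third functional, with B3LYP-D3(BJ)/def2-SVP as the reference, ωB97X-D/def2-SVP//B3LYP-D3(BJ)/def2-SVP gives a barrier, counted from the separated molecules, that is 2.0 kcal/mol higher, in electronic energy in the gas phase.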